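`COC(=O)C[N+:3](=[CH2:4])[O-:9].CCOC[C:2]#[CH:7]`

As drawn, the two reactions share one partner, the nitrone `[CH2:4]=[N+:3]([O-:9])CC(=O)OC`. Its C4 is a methylene end doubly bonded to N3, its O9 carries the formal negative charge, and N3 also bears a methylene that leads to a methyl ester. In the alkyne partner, C7 is the terminal carbon, with a single hydrogen on it, and C2 carries a methylene group. That methylene is where the two members part. In the ethoxy member, `C#CCOCC`, it bears an ethoxy group; in the methoxycarbonyloxy member, `C#CCOC(=O)OC`, it bears a methoxycarbonyloxy group. The ethoxy member reacts as `COC(=O)C[N+:3](=[CH2:4])[O-:9].CCOC[C:2]#[CH:7]>>CCOC[C:2]1=[CH:7][CH2:4][N:3](CC(=O)OC)[O:9]1`, and the methoxycarbonyloxy member as `COC(=O)C[N+:3](=[CH2:4])[O-:9].COC(=O)OC[C:2]#[CH:7]>>COC(=O)C[N:3]1[CH2:4][CH:7]=[C:2](COC(=O)OC)[O:9]1`. In both, C4-C7 and O9-C2 form, C4-N3 drops to a single bond, C2-C7 drops from a triple to a double bond, and a ring of five atoms closes through C2, C7, C4, N3 and O9. The oxygen of the varied group stands two bonds from C2 and three from C7.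

From these structures the forecaster reasoned that a carbonate oxygen would draw electrons away more strongly than an ether oxygen. It reasoned that the alkyne of the methoxycarbonyloxy member would then be poorer in electrons and a better partner for the nucleophilic end of the nitrone. The forecaster assumed that donation from the filled orbital of the nitrone into the alkyne would dominate the interaction. The forecaster judged that the effect would reach the triple bond through the methylene alone. It expected the methoxycarbonyloxy member to have the lower barrier.

Unless something else is named, barriers are counted from the separated molecules and given in electronic energy, in the gas phase, at ωB97M-V/def2-TZVP//B3LYP-D3(BJ)/def2-SVP. On the direction of the effect, the blind forecast that the methoxycarbonyloxy member would have the lower barrier holds: the barrier in electronic energy above the separated molecules at ωB97M-V/def2-TZVP//B3LYP-D3(BJ)/def2-SVP in the gas phase for the methoxycarbonyloxy member, 5.4 kcal/mol, is lower than that for the ethoxy member, 10.2 kcal/mol. The blind forecast of 1.2 kcal/mol for the gap by which the methoxycarbonyloxy member would lie below the other, both barriers taken in electronic energy above the separated molecules at ωB97M-V/def2-TZVP//B3LYP-D3(BJ)/def2-SVP in the gas phase, came out 3.6 kcal/mol too small. Read from one member to the other, the barrier in electronic energy above the separated molecules at ωB97M-V/def2-TZVP//B3LYP-D3(BJ)/def2-SVP in the gas phase of the ethoxy member lies 4.8 kcal/mol above that of the methoxycarbonyloxy member.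

The question at each transition state starts with O9-C2, the forming bond at the carbon that carries the methylene, and goes on to C4-C7. The bond orders are of Wiberg's kind, in the IAO basis and the charges are IAO charges, at B3LYP-D3(BJ)/def2-SVP. The transition state is early in both members. For these two bonds and the reacting atoms, the two members are about the same in the mean share of their change in bond order that the two forming bonds have made, the charge on C4, the charge on O9, the charge on C7, the charge on C2 and the synchronicity, all at the transition state. Each step ends at the drawn ring, and the reaction energy in electronic energy between the separate, relaxed molecules of the two sides at ωB97M-V/def2-TZVP//B3LYP-D3(BJ)/def2-SVP in the gas phase for the methoxycarbonyloxy member, -57.5 kcal/mol, is lower than that for the ethoxy member, -55.1 kcal/mol. A second pair of barriers stands beside the first: the barrier in electronic energy above the separated molecules at B3LYP-D3(BJ)/def2-SVP in the gas phase for the methoxycarbonyloxy member, -0.9 kcal/mol, is lower than that for the ethoxy member, 3.0 kcal/mol.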